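`[H]/N=[C:3](\[CH:5]=C)[CH2:9][C:2](=O)CN`

Start with the bonds, because they tell you what kind of step this is. C2-C5 forms. C9-C2 breaks, and C3-C5 breaks as well. C9-C3, drawn single in the starting molecule, rises to a double bond.

Now look at the molecule itself, `[H]/N=[C:3](\[CH:5]=C)[CH2:9][C:2](=O)CN`. C3 is the imine carbon. It carries the vinyl group through C5 and the methylene C9, and C9 in turn is attached to the carbonyl carbon C2. What do you get when the changes are made? The vinyl carbon C5 ends up on C2, which gives `C=[CH:5][C:2](=O)CN`, and what remains of the imine end leaves as `N=[C:3]=[CH2:9]`. One molecule has become two.

Which atoms take part? C2, C5, C3 and C9, and at the saddle point these reacting atoms form a ring of four atoms.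

Where do the structures come from? The saddle point and the minima on both sides of it were optimised at B3LYP-D3(BJ)/def2-SVP in the gas phase. Every other level you will hear about is a single point on those structures.

That leaves the questions open. How high is the barrier of this step? How far does the number differ from one level to another? What does the reaction energy come to?

You need a convention here: unless something else is named, an energy here is an electronic energy at B3LYP-D3(BJ)/def2-SVP in the gas phase, and a barrier is counted from the minimum at the reactant end of the path.

Take the geometry's own level as the starting point, where the climb to the saddle point is a barrier of 86.7 kcal/mol in electronic energy above the minimum at the reactant end of the path at B3LYP-D3(BJ)/def2-SVP in the gas phase. For the two ends of the path the calculation finds a reaction energy in electronic energy between the minima at the two ends of the path at B3LYP-D3(BJ)/def2-SVP in the gas phase that comes to 30.0 kcal/mol.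

Next, keep the basis set and leave the dispersion term away. You then have a barrier of 87.8 kcal/mol in electronic energy above the minimum at the reactant end of the path at B3LYP/def2-SVP//B3LYP-D3(BJ)/def2-SVP in the gas phase. As for the shift, in electronic energy in the gas phase, the change from B3LYP-D3(BJ)/def2-SVP to B3LYP/def2-SVP//B3LYP-D3(BJ)/def2-SVP raises the barrier, counted from the minimum at the reactant end of the path, by 1.1 kcal/mol. The same single points yield a reaction energy in electronic energy between the minima at the two ends of the path at B3LYP/def2-SVP//B3LYP-D3(BJ)/def2-SVP in the gas phase that comes to 28.4 kcal/mol.

Now turn to the two levels with the other basis set. What does the first of them say? It puts the step at a barrier of 88.0 kcal/mol in electronic energy above the minimum at the reactant end of the path at M06-2X/def2-TZVP//B3LYP-D3(BJ)/def2-SVP in the gas phase. Set against the starting point, in electronic energy in the gas phase, the change from B3LYP-D3(BJ)/def2-SVP to M06-2X/def2-TZVP//B3LYP-D3(BJ)/def2-SVP raises the barrier, counted from the minimum at the reactant end of the path, by 1.3 kcal/mol. Between the minima you find a reaction energy in electronic energy between the minima at the two ends of the path at M06-2X/def2-TZVP//B3LYP-D3(BJ)/def2-SVP in the gas phase that comes to 29.6 kcal/mol.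

One level is left. Here the saddle point stands at a barrier of 89.2 kcal/mol in electronic energy above the minimum at the reactant end of the path at ωB97M-V/def2-TZVP//B3LYP-D3(BJ)/def2-SVP in the gas phase. The products' end of the path comes with a reaction energy in electronic energy between the minima at the two ends of the path at ωB97M-V/def2-TZVP//B3LYP-D3(BJ)/def2-SVP in the gas phase that comes to 30.7 kcal/mol. And the shift of the barrier? In electronic energy in the gas phase, the change from B3LYP-D3(BJ)/def2-SVP to ωB97M-V/def2-TZVP//B3LYP-D3(BJ)/def2-SVP raises the barrier, counted from the minimum at the reactant end of the path, by 2.5 kcal/mol.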